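Exam question: for the step `C[C:5]1=[CH:4][CH:7]=[CH:9]C1.CCC[CH:8]=[O:1]>>CCC[C@@H:8]1[C@:5]2(C)C[C@@H:9]([CH:7]=[CH:4]2)[O:1]1`, how high is the barrier, and how far does that number differ from one level of theory to the next?

Answer. Two new bonds have to be made, C5-C8 and C9-O1, and no bond breaks outright. C8-O1 drops to a single bond, C5-C4 drops to a single bond, C7-C9 drops to a single bond, and C4-C7 rises to a double bond. The diene `C[C:5]1=[CH:4][CH:7]=[CH:9]C1` offers its two ends: C5, which carries the methyl group, and C9, which is bonded to the ring's methylene group. The heterodienophile `CCC[CH:8]=[O:1]` offers C8, which carries the propyl group, and O1. The step drawn here, read from left to right, is a hetero-Diels-Alder reaction of a diene with a heterodienophile. In the product `CCC[C@H:8]1[O:1][C@@H:9]2[CH:7]=[CH:4][C@@:5]1(C)C2`, C5 and C9 are both bonded to that methylene group, and O1 links C9 to C8. At the saddle point the reacting atoms C5, C4, C7, C9, O1 and C8 form a ring of six atoms, in the exo arrangement.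

The saddle point and the minima on both sides were optimised at B3LYP-D3(BJ)/def2-SVP, and every other level is a single point on those geometries. What does the dispersion term do to the barrier? What does a change of functional and basis set do? How high is the barrier at each level, and what reaction energy goes with it? Unless the sentence names something else, read every energy as electronic energy at B3LYP-D3(BJ)/def2-SVP in the gas phase and every barrier as measured from the separated molecules.

Take the shifts ahead of the barriers. The dispersion term comes first. At B3LYP-D3(BJ)/def2-SVP, in electronic energy, the D3(BJ) dispersion term lowers the barrier, counted from the separated molecules, by 8.2 kcal/mol. Then comes another functional with another basis set. Going from B3LYP-D3(BJ)/def2-SVP to ωB97X-D/def2-TZVP//B3LYP-D3(BJ)/def2-SVP, in electronic energy in the gas phase, raises the barrier, counted from the separated molecules, by 5.5 kcal/mol.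

Now the barriers themselves, in the same order of levels. For the step as drawn, the calculation gives a 20.4 kcal/mol barrier at B3LYP-D3(BJ)/def2-SVP in the gas phase, in electronic energy, above the separated molecules. The same saddle point carries a 28.6 kcal/mol barrier at B3LYP/def2-SVP//B3LYP-D3(BJ)/def2-SVP in the gas phase, in electronic energy, above the separated molecules. The remaining level assigns it a 25.9 kcal/mol barrier at ωB97X-D/def2-TZVP//B3LYP-D3(BJ)/def2-SVP in the gas phase, in electronic energy, above the separated molecules.

What reaction energy belongs to each level? For `CC1=CC=CC1` and `CCCC=O` going to `CCC[C@H]1O[C@@H]2C=C[C@@]1(C)C2`, the calculation yields a -7.2 kcal/mol reaction energy at B3LYP-D3(BJ)/def2-SVP in the gas phase, in electronic energy, between the separate, relaxed molecules of the two sides. Beside it stands a 0.7 kcal/mol reaction energy at B3LYP/def2-SVP//B3LYP-D3(BJ)/def2-SVP in the gas phase, in electronic energy, between the separate, relaxed molecules of the two sides. The third level assigns the step a -7.3 kcal/mol reaction energy at ωB97X-D/def2-TZVP//B3LYP-D3(BJ)/def2-SVP in the gas phase, in electronic energy, between the separate, relaxed molecules of the two sides.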